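The groups at the reacting atoms can be read from the reaction as drawn, `C[C@H]1[C@@H](Br)[C@@H:5]2[C:3](=O)[O:8][C@H:6]1[CH:1]=[CH:7]2>>O=[C:3]=[O:8].C[C@H]1[C@@H](Br)[CH:5]=[CH:7][CH:1]=[CH:6]1`. The step drawn here, read from left to right, is a retro-Diels-Alder loss of carbon dioxide from the bicyclic adduct of a 2-pyrone and an alkene. In the reactant, `C[C@H]1[C@@H](Br)[C@H:5]2[CH:7]=[CH:1][C@@H:6]1[O:8][C:3]2=O`, C5 and C6 are the two bridgehead carbons, and each bears one hydrogen. Three two-atom bridges join them: the ester bridge of C3 and O8, the alkene bridge of C1 and C7, and a saturated bridge of two ring carbons. C3 carries the carbonyl oxygen and is bonded to C5, while O8 is bonded to C6. In the saturated bridge, the neighbour of C5 bears a bromine atom and the neighbour of C6 bears a methyl group. C5-C3 breaks, and C6-O8 breaks. O8-C3 rises to a double bond, and C3 and O8, with the carbonyl oxygen, make up the carbon dioxide, `O=C=O`. C5-C7 rises to a double bond, C1-C6 rises to a double bond, and C7-C1 drops to a single bond. The other product, `C[C@@H]1C=CC=C[C@@H]1Br`, is a six-membered carbon ring bearing bromine and methyl on adjacent saturated carbons. One level serves throughout, B3LYP-D3(BJ)/def2-SVP, and the energies are electronic; barriers are heights above the reactant at its lowest located minimum; every structure stays as optimised in the gas phase; a solvent model changes the energy alone. This step's barrier is 31.6 kcal/mol in the gas phase and 29.1 kcal/mol in a conductor-like polarizable continuum model of acetonitrile; that makes a shift of -2.5 kcal/mol. Among the steps counted for the class, 400 in all, a median shift of -1.8 kcal/mol is found, and a span of -2.4 kcal/mol to -0.8 kcal/mol for eight of ten; this step, itself counted, lies below that span. As for a further step of this class, take 1.8 kcal/mol off the value in the gas phase, and the result estimates that step's barrier in the conductor-like model of acetonitrile; the margin on that is 1.0 kcal/mol, the span's greatest distance from the median; the margin speaks of the shift alone and leaves open whether the continuum model is right; at 1.0 kcal/mol the margin is over half of the median's 1.8 kcal/mol: the rule says which way the barrier shifts rather than how far. Taking this step as the case, 31.6 kcal/mol less 1.8 kcal/mol is 29.8 kcal/mol; the calculation in the conductor-like model of acetonitrile gives 29.1 kcal/mol, so that 0.7 kcal/mol lies between the two, inside the margin; with nothing taken off the gap would be 2.5 kcal/mol; the margin goes by the span's longer side, so a step past the end that lies nearer the median may still be inside it. With the geometries unchanged, a better level, ωB97M-V/def2-TZVP, gives this step a gas-phase barrier of 38.6 kcal/mol.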